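`COc1cccc([C:5](=[O:2])[CH:10]=[C:6]=[O:4])c1.CO[C:7]#[CH:9]>>COc1cccc(-[c:5]2[o:2][c:7](OC)[cH:9][c:6](=[O:4])[cH:10]2)c1`

`COc1cccc([C:5](=[O:2])[CH:10]=[C:6]=[O:4])c1.C[C:7]#[CH:9]>>COc1cccc(-[c:5]2[o:2][c:7](C)[cH:9][c:6](=[O:4])[cH:10]2)c1`

The pair shown is made of two reactions of a single class: from left to right as drawn, a [4+2] cycloaddition of an alpha-oxoketene with an alkyne to a 4H-pyran-4-one each time.

Same in both members: the ketene partner on the left-hand side. It is an aryl ketone whose carbonyl carbon C5 carries O2 and is joined through C10 to the ketene carbon C6, which carries O4. Its benzene ring has a methoxy group of its own in both members; that one is not the group that changes. The other left-hand molecule is a terminal alkyne, C7 triple-bonded to C9, with the hydrogen on C9.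

The right-hand side of each member is a single molecule with a six-membered ring holding one ring oxygen. Going round it: O2, C5, C10, C6, C9, C7. The aryl ring stands on C5, and O4 is the carbonyl oxygen on C6.

New on the right, in both members: O2-C7 forms and C6-C9 forms. No pair of atoms loses its bond altogether, but O2-C5 drops to a single bond, C10-C6 drops to a single bond, C5-C10 rises to a double bond, and C7-C9 is triple on the left and double on the right.

The one changed group is on C7: the methoxy member has a methoxy group there, bonded through its oxygen, and the methyl member has a methyl group, bonded through its carbon. On the left it sits directly on C7, an atom whose bonds change, the alkyne carbon with no hydrogen; on the right it sits on that same C7, the ring carbon bonded to O2 and C9.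

Which member has the lower, that is the more negative, reaction energy is said only for differences above 1.0 kcal/mol; what is compared throughout is the electronic reaction energy at B3LYP-D3(BJ)/def2-SVP; the structures of reactants and products were optimised once, in the gas phase, and both media use them; one definition serves both members: right-hand side less left-hand side, taken between the separate, relaxed molecules of the two sides.

In the gas phase, -73.8 kcal/mol is computed as the reaction energy of the methoxy member, -63.0 kcal/mol as that of the methyl member, so that the methoxy member lies 10.8 kcal/mol lower.

The methoxy member has a reaction energy of -74.0 kcal/mol in a conductor-like polarizable continuum model of acetonitrile, the methyl member one of -62.8 kcal/mol: the methoxy member is lower in reaction energy by 11.2 kcal/mol.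

The methyl member's reaction energy less the methoxy member's equals the energy of an exchange on paper, in which the methyl member's reaction runs forwards and the methoxy member's backwards.

From the gas phase to the conductor-like model of acetonitrile, -0.2 kcal/mol is the shift of the methoxy member's reaction energy and +0.2 kcal/mol that of the methyl member's; the difference reads +10.8 kcal/mol in the gas phase and +11.2 kcal/mol in the conductor-like model of acetonitrile and so changes by 0.4 kcal/mol.

Within the class (333 counted pairs from 229 reactions), signs aside, the median is 0.9 kcal/mol for a reaction energy's shift and 0.4 kcal/mol for a difference's change, and 1.1 kcal/mol bounds the change in eight pairs out of ten; a lower member can be named in the gas phase in 217 pairs: in the conductor-like model of acetonitrile the same member is lower in 196, the other in 1, and the call is too close in 20; this pair is part of that count.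

For one more pair from the class, take the difference in the conductor-like model of acetonitrile to be its value in the gas phase: within 1.1 kcal/mol of that value eight times out of ten; the ranking is kept in 196 of 217 ranked pairs; the 0.4 kcal/mol of a difference compares with 0.9 kcal/mol for a reaction energy on its own: at least double; what is measured is the change of medium, not the error of the continuum model.

For this pair the rule is off by 0.4 kcal/mol, a miss within the 1.1 kcal/mol that covers eight pairs in ten; and the methoxy member keeps the lower reaction energy from the gas phase to the conductor-like model of acetonitrile.

How often such an estimate holds was counted on some computed cases of the class; for further cases it may hold less often.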